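The bonds to be made and broken are read from the labels on this reaction: `C[C:3]#[N+:2][C-:1](c1ccoc1)[CH:5]=[CH2:7]>>C[C:3]1=[N:2][C:1](c2ccoc2)=[CH:5][CH2:7]1`. As drawn, from left to right, this step is a 1,5-electrocyclisation of a C-vinyl nitrile ylide. One new bond has to be made, C3-C7, and no bond has to be broken outright; the other changes are changes of bond order between atoms that stay joined.

The reactant is an open chain of five heavy atoms, running C3, N2, C1, C5, C7, and the two ends of that chain are the atoms that have to meet. At one end stands C3, which carries a methyl group and is tied to N2 by a triple bond. N2 bears the formal positive charge and has no other substituent beyond C3 and C1. C1 bears the formal negative charge and has no hydrogen. Three groups stand on it: N2, the vinyl group and a furan ring, joined through the ring carbon next but one to the oxygen. The vinyl group is made of C5, with one hydrogen, and C7, a methylene end, linked by a double bond.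

C3-C7 closes the chain. C3-N2 drops from a triple to a double bond. C5-C7 drops to a single bond. C1-C5 rises to a double bond.

New in the product is a five-membered ring of one nitrogen and four carbons, with no formal charge left on any atom. In that ring C7 is a methylene between C3 and C5, C3 bears the methyl group and a double bond to N2, and C1 bears the furan ring and a double bond to C5.

Electronic energies in the gas phase, barriers from the reactant at its lowest located minimum; both levels on geometries from B3LYP-D3(BJ)/def2-SVP. This step's barrier is 12.6 kcal/mol at B3LYP/def2-SVP and 11.8 kcal/mol at B3LYP-D3(BJ)/def2-SVP: it moves by -0.8 kcal/mol. Its class, 66 steps computed alike, has a median of -0.8 kcal/mol for that change, with eight of ten from -1.5 kcal/mol to -0.2 kcal/mol: this step lies inside that span. What to allow for on a next step of this class computed alike: 0.7 kcal/mol around the barrier at B3LYP/def2-SVP with the class's median added, as in eight of ten or more of these steps. On this step itself 12.6 kcal/mol with the median added gives 11.8 kcal/mol, 0.0 kcal/mol from the 11.8 kcal/mol at B3LYP-D3(BJ)/def2-SVP: within that allowance; with nothing added the two barriers lie 0.8 kcal/mol apart; this step is one of the 66 steps counted.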